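`C[NH:1][CH2:5][CH:6](O)[OH:4]`

A: C5 is a methylene that carries the methylamino nitrogen N1, and its neighbour C6 carries two hydroxyl groups, one of which is O4. The step is drawn as `C[NH:1][CH2:5][CH:6](O)[OH:4]>>C[NH:1][CH:6](O)[CH2:5][OH:4]`.

B: What changes?

A: C5-N1 and C6-O4 break, while C6-N1 and C5-O4 form. N1 and O4 trade carbons, and the reacting atoms form a ring of four atoms at the transition state.

B: What would one expect from the structures alone?

A: The forecaster reasoned that such a bridged ring would weaken two strong polar bonds at once. It expected nothing in the molecule to cushion that, so the barrier should be very high for a neutral molecule.

B: And the sequence?

A: The forecaster argued that the second hydroxyl on C6 would support loss of O4 better than anything on C5 could support loss of N1. C6-O4 should then stretch first, and N1 should swing toward C6 next. That sequencing would give a path in two stages through one transition state.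

B: Where would the transition state sit?

A: The forecaster judged the exchange to be close to thermoneutral, so the transition state should lie midway between the two ends, in a central position.

B: Then let us walk the path. What are the energies counted against?

A: Energies are given in electronic energy at B3LYP-D3(BJ)/def2-SVP in the gas phase, unless something else is named, and a barrier is counted from the minimum at the reactant end of the path. For the bonds, by bond order is meant the Wiberg bond order in the IAO basis.

B: Start with C6-O4 and C6-N1 on the climb.

A: 27% into the stretch of the path in which the bonds change, the electronic energy at B3LYP-D3(BJ)/def2-SVP in the gas phase stands at 69.8 kcal/mol above the minimum at the reactant end of the path; C6-N1 is 2.05 Å long (bond order 0.16), C5-O4 is 2.24 Å long (0.05), C6-O4 is 1.97 Å long (0.57), C5-N1 is 1.58 Å long (0.89).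

B: Where does the transition state lie?

A: The transition state lies at 51% of the stretch of the path in which the bonds change. As for its character, the blind forecast that the transition state would be central holds: judged by how far the bond changes have come at the transition state, 50% on average (under 40% early, over 60% late), the transition state is central; the per cent of the stretch says where it lies on the way, which is another measure.

B: Do the bonds change together or one after the other?

A: Along the path C6-O4 changes before C5-O4. C6-O4 reaches half of its change at 32% of the stretch of the path in which the bonds change, and C5-O4 reaches half of its change at 62% of that stretch. As to the pair on C6, the blind forecast that C6-O4 would change before C6-N1 along the path has the numbers leaning in its favour: they put C6-O4 ahead, though not by enough on every measure for a firm call. The forecast that the path would run in two stages does not hold: the path has a single stage.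

B: How high is the barrier?

A: The calculation gives a barrier of 96.4 kcal/mol in electronic energy above the minimum at the reactant end of the path at ωB97M-V/def2-TZVP//B3LYP-D3(BJ)/def2-SVP in the gas phase. Beside it stands a barrier of 97.0 kcal/mol in electronic energy above the minimum at the reactant end of the path at B3LYP-D3(BJ)/def2-SVP in the gas phase. The blind forecast of 66.0 kcal/mol for the barrier in electronic energy above the minimum at the reactant end of the path at B3LYP-D3(BJ)/def2-SVP in the gas phase came out 31.0 kcal/mol too low.

B: And on the far side of the saddle?

A: Take C5-O4 and C5-N1 there: 98% into the stretch of the path in which the bonds change, the electronic energy at B3LYP-D3(BJ)/def2-SVP in the gas phase stands at 26.8 kcal/mol above the minimum at the reactant end of the path; C6-N1 is 1.52 Å long (bond order 0.93), C5-O4 is 1.53 Å long (0.91), C6-O4 is 2.37 Å long (0.02), C5-N1 is 2.20 Å long (0.05). The point at 98% of that stretch is not the path's end: its energy stands 24.1 kcal/mol above the minimum at the product end of the path. The calculation finds a reaction energy of 2.7 kcal/mol in electronic energy between the minima at the two ends of the path at B3LYP-D3(BJ)/def2-SVP in the gas phase.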